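`CCC[C:1](CCC)=[N+:2](C)[BH3-:9]`

The bonds to be made and broken at H9 are drawn in `CCC[C:1](CCC)=[N+:2](C)[BH3-:9]>>CCC[CH:1](CCC)[N:2](C)[BH2:9]`. H9-C1 forms as the hydrogen H9 passes from the boron atom B9 to the carbon atom C1 within one molecule. B9-H9 breaks in the same step. The reactant is a neutral molecule with two formal charges, a negative one on B9 and a positive one on the nitrogen atom N2. Its boron atom is bonded to N2 and carries three hydrogens, H9 among them. N2 bears a methyl group and is joined by a double bond to C1. C1 carries no hydrogen in the reactant: its two remaining substituents are identical propyl groups, unbranched chains of three carbons, each attached through a methylene end. The drawing contains no ring. In the product, C1 bears the former H9 beside its two propyl groups, and C1-N2 drops to a single bond. B9 now bears two hydrogens, and both formal charges are gone, leaving B9 and N2 neutral as drawn.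

The numbers of 57 reactions of our own computing, each, as drawn, a hydride shift from boron to carbon in the Lewis adduct of a borane and an imine, stand together on a card (a summary in numbers, counted over reactions of one class) of this reaction's class; these reactions all start from the adduct of borane, dimethylborane, or another borane with a hydrogen on boron, and the N-methylimine of cyclobutanone, an imine of formaldehyde, an imine of acetone, or an N-methyl ketimine with two identical carbon groups on the imine carbon, and have their barrier counted from that adduct, not from the free reactants. Electronic energies throughout, at ωB97M-V/def2-TZVP//B3LYP-D3(BJ)/def2-SVP in the gas phase; barriers are measured from the minimum at the reactant end of the path. On the card the middle eight tenths of the barriers run from 20.9 kcal/mol to 28.8 kcal/mol, around a median of 25.1 kcal/mol. The card checks itself: one member is left out and estimated by the median of the rest, and so each in turn; the mean miss is 2.6 kcal/mol, and for 49% of the members the estimate comes within two kcal/mol. This reaction's own estimate, made without it, is 25.1 kcal/mol. The calculation on this reaction itself puts the barrier at 24.5 kcal/mol. Among the card's barriers this one lies inside the span that holds eight of ten. At 0.6 kcal/mol too high, the estimate's miss is smaller than the card's mean error of 2.6 kcal/mol. At the saddle point, H9-C1 spans 1.88 Å to 1.99 Å over the card's middle eight tenths, is estimated at 1.93 Å and calculated at 1.91 Å; B9-H9 spans 1.25 Å to 1.27 Å over the card's middle eight tenths, is estimated at 1.26 Å and calculated at 1.26 Å.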